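Let us begin with what we have on the board: `CC/[CH:7]=[N+:6](/C)[O-:3].C[C:2](C(F)(F)F)=[CH2:5]>>CC[C@@H:7]1[N:6](C)[O:3][C@@:2](C)(C(F)(F)F)[CH2:5]1`. C7 carries an ethyl group and one hydrogen, and it is double-bonded to N6. N6 bears a methyl group, a formal positive charge and O3, which holds the formal negative charge. On the other partner, C5 is a methylene end, double-bonded to C2, and C2 carries a methyl group and the trifluoromethyl group.

The step drawn here, read from left to right, is a 1,3-dipolar cycloaddition of a nitrone to an alkene.

C7-C5 forms, O3-C2 forms, and a ring of five atoms closes. C7-N6 and C5-C2 each drop to a single bond.

What should we look for before any energy goes up? From the structures one would expect the trifluoromethyl group to pull electron density out of the alkene and make it a somewhat better partner for the nitrone carbon. The forecaster reasoned that this should keep the barrier from climbing much. The forecaster expected a cost as well, since O3 would have to close onto a carbon that would end up quaternary. For the overall step, the forecaster reasoned that exchanging pi bonds for new single bonds should run strongly downhill. It thought the new quaternary carbon and the lost conjugation of the nitrone would temper that a little.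

Now we fix our convention: unless something else is named, barriers are counted from the separated molecules and given in electronic energy, in the gas phase, at ωB97M-V/def2-TZVP//B3LYP-D3(BJ)/def2-SVP. The calculation gives a 12.5 kcal/mol barrier above the separated molecules, in electronic energy at ωB97M-V/def2-TZVP//B3LYP-D3(BJ)/def2-SVP in the gas phase. On the height of this climb, the blind forecast of 15.5 kcal/mol for the barrier in electronic energy above the separated molecules at ωB97M-V/def2-TZVP//B3LYP-D3(BJ)/def2-SVP in the gas phase proved 3.0 kcal/mol too high.

From where do we count, though? The two partners can also sit together as a complex, and that gives us a second zero. The same saddle point carries a 17.6 kcal/mol barrier above the complex of the two partners, in electronic energy at ωB97M-V/def2-TZVP//B3LYP-D3(BJ)/def2-SVP in the gas phase.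

Next we keep the structures and change the method. One set of structures, the saddle point and the minima on both sides as optimised at B3LYP-D3(BJ)/def2-SVP, gives a barrier in electronic energy above the separated molecules in the gas phase of 6.1 kcal/mol at B3LYP-D3(BJ)/def2-SVP, 12.9 kcal/mol at B3LYP-D3(BJ)/def2-TZVP, 5.1 kcal/mol at PBE0-D3(BJ)/def2-SVP, 14.8 kcal/mol at ωB97X-D/def2-TZVP and 12.5 kcal/mol at ωB97M-V/def2-TZVP. Let us set three of these against the level that made the geometries. In electronic energy in the gas phase, the change from B3LYP-D3(BJ)/def2-SVP to B3LYP-D3(BJ)/def2-TZVP//B3LYP-D3(BJ)/def2-SVP raises the barrier, counted from the separated molecules, by 6.8 kcal/mol. In electronic energy in the gas phase, the change from B3LYP-D3(BJ)/def2-SVP to PBE0-D3(BJ)/def2-SVP//B3LYP-D3(BJ)/def2-SVP moves the barrier, counted from the separated molecules, by 1.0 kcal/mol: the two values count as about the same. In electronic energy in the gas phase, the change from B3LYP-D3(BJ)/def2-SVP to ωB97X-D/def2-TZVP//B3LYP-D3(BJ)/def2-SVP raises the barrier, counted from the separated molecules, by 8.7 kcal/mol.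

Last on the board come the continuum media. At B3LYP-D3(BJ)/def2-SVP, in electronic energy, a conductor-like polarizable continuum model of acetonitrile in place of the gas phase raises the barrier, counted from the separated molecules, by 2.7 kcal/mol. At B3LYP-D3(BJ)/def2-SVP, in electronic energy, the SMD (solvation model based on density) continuum model of acetonitrile in place of the gas phase raises the barrier, counted from the separated molecules, by 1.9 kcal/mol. We turn to the other medium: at B3LYP-D3(BJ)/def2-SVP, in electronic energy, a conductor-like polarizable continuum model of toluene in place of the gas phase raises the barrier, counted from the separated molecules, by 1.5 kcal/mol. At B3LYP-D3(BJ)/def2-SVP, in electronic energy, the SMD (solvation model based on density) continuum model of toluene in place of the gas phase raises the barrier, counted from the separated molecules, by 1.5 kcal/mol.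

That leaves the place where the step leads. The step delivers a reaction energy that comes to -33.9 kcal/mol between the separate, relaxed molecules of the two sides, in electronic energy at ωB97M-V/def2-TZVP//B3LYP-D3(BJ)/def2-SVP in the gas phase. The blind forecast of -30.0 kcal/mol for the reaction energy in electronic energy between the separate, relaxed molecules of the two sides at ωB97M-V/def2-TZVP//B3LYP-D3(BJ)/def2-SVP in the gas phase proved 3.9 kcal/mol too high. The path shows a reaction energy that comes to -28.8 kcal/mol between the minima at the two ends of the path, in electronic energy at ωB97M-V/def2-TZVP//B3LYP-D3(BJ)/def2-SVP in the gas phase. We also note a reaction energy that comes to -23.3 kcal/mol between the minima at the two ends of the path, in electronic energy at B3LYP-D3(BJ)/def2-SVP in the gas phase.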